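Which bonds have to be made and broken in `CC(C)[C:6]#[N+:8][N-:3][CH:1]=[C:7](C)[CH3:2]>>CC(C)/[CH:6]=[N:8]/[N:3]=[CH:1]\[C:7](C)=[CH2:2]`, and what stands on each side of that arrow?

As drawn, from left to right, this step is a [1,6] shift of hydrogen from a methyl group, cis to the dipole on the far carbon of the vinyl group, to the nitrile carbon of an N-vinyl nitrile imine, giving an azine.

This shift is one of two rival steps of this nitrile imine, and this calculation does not show it to beat the other, ring closure to a 4H-pyrazole.

Start with the bonds. H2-C6 is the new bond on the product side, and H2-C2 is gone: H2 passes from C2 to C6. On the left stands the nitrile imine. Its chain runs from C6 through N8 and N3 to C1, with a positive formal charge on N8 and a negative one on N3. C6 carries an isopropyl group and is triply bonded to N8. N3 is bonded to C1, and C1, which carries one hydrogen, is doubly bonded to C7. C7 bears two methyl groups, and the carbon of one of them is C2. On the right stands the azine, drawn with no formal charges. C6 now carries the former H2 beside its isopropyl group, and N8-C6 is drawn as a double bond. C1-N3 rises to a double bond, and C7-C1 drops to a single bond. C2-C7 rises to a double bond. C2 is now a methylene end, bonded to C7, which also bears a methyl group.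

Reaction energies are differences between the reactant and the product, each at its lowest located minimum; the energies are electronic, in the gas phase; both levels are run on one set of geometries, from B3LYP-D3(BJ)/def2-SVP. From B3LYP-D3(BJ)/def2-SVP to B3LYP-D3(BJ)/def2-TZVP this step's reaction energy goes from -18.7 kcal/mol to -19.4 kcal/mol; the shift is -0.7 kcal/mol. In this class, with 99 steps counted, the shift has a median of -1.4 kcal/mol, eight of ten from -1.9 kcal/mol to -0.7 kcal/mol; this step, one of those counted, lies at the upper end of that span. For a further step of this class, the estimate of the reaction energy at B3LYP-D3(BJ)/def2-TZVP is the value at B3LYP-D3(BJ)/def2-SVP less 1.4 kcal/mol; 0.7 kcal/mol is the margin, as far as that span reaches from the median; it is the shift's spread that the margin measures: how near either level comes to the true value is another matter. This step by the rule: -18.7 kcal/mol less 1.4 kcal/mol comes to -20.1 kcal/mol; the calculation at B3LYP-D3(BJ)/def2-TZVP has -19.4 kcal/mol; the difference, 0.7 kcal/mol, is inside the margin; taken over unchanged, the value at B3LYP-D3(BJ)/def2-SVP would lie just as far, 0.7 kcal/mol, from the one at B3LYP-D3(BJ)/def2-TZVP.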